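What could the forecaster see, and what was hidden from it? It saw two drawn molecules, the product, and the bonds that change; it saw no energy, no length and no bond order. The molecules need names before anything else is asked: partner A is `[CH2:3]=[CH:2][CH3:5]`, which bears C2, C3, C5 and H5, and partner B is `C=N[CH:4]=[O:1]`, which bears O1 and C4. The product `C=NC1CCCO1` holds a saturated ring of five atoms, four carbons and one oxygen.

What must happen can be read from the drawings. H5 starts on the methyl carbon C5 and ends on C2. The bond C5-H5 breaks and C2-H5 forms. The bond C5-C4 forms, and C3-O1 forms as well. In the drawings C4-O1 drops to a single bond, and C2-C3 drops to a single bond.

From this the forecaster reasoned toward a height. It thought that the propene would have to bend around C2 while the hydrogen migrates to the neighbouring carbon. It reasoned that the electrons would find no smooth cyclic flow, and that the change would pile up on C2. In the forecaster's view the imine group could help the approach of C5 to C4 somewhat, but it thought that this help would not make up for the cost of the geometry. The barrier was therefore expected to lie above that of an ordinary cycloaddition or ene step. On the lengths, the forecaster expected the hydrogen to be substantially transferred at the top, with C5-H5 clearly stretched. It expected C3-O1 to be still long, since it reasoned that this bond would close only once the hydrogen shift had begun to free the electrons at C3. With the hydrogen well along and the heavy-atom bonds only partly made, the forecaster judged that the transition state would sit midway.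

Which question comes first for a sceptic? The geometry, and in it the bond that breaks. At the start the optimised structure has a C5-H5 distance of 1.10 Å at the reactant end of the path, and at the top of the path a C5-H5 distance of 1.51 Å at the transition state. The forecast of 1.48 Å for C5-H5 is 0.03 Å shorter than the calculated value and counts as a hit. How close has the oxygen come to C3? The saddle point shows a C3-O1 distance of 2.43 Å, against a C3-O1 distance of 1.43 Å at the product end of the path. On this contact, the blind forecast of 2.05 Å for C3-O1 at the transition state is 0.38 Å shorter than the calculated value.

Lengths alone leave open how much bonding has changed, and that needs a definition: by bond order is meant the Wiberg bond order in the IAO basis, by charge the IAO charge, at B3LYP-D3(BJ)/def2-SVP. For the hydrogen, C5-H5 stands at 70% of its change in bond order at the transition state, and C2-H5 stands at 61% of its change in bond order. For the two heavy-atom bonds, C5-C4 stands at 29% of its change in bond order, and C3-O1 stands at 20% of its change in bond order. Over all of them, the four forming and breaking bonds have made 45% of their change in bond order on average. Where on the path does that put the saddle point? The blind forecast that the transition state would be central holds: the saddle point is central.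

What does each molecule pay to reach this shape? An energy needs its convention: energies are given in electronic energy at M06-2X/def2-TZVP//B3LYP-D3(BJ)/def2-SVP in the gas phase, unless something else is named, and a barrier is counted from the complex of the two partners. Split between the molecules, the electronic distortion energy of partner B at B3LYP-D3(BJ)/def2-SVP in the gas phase, 5.6 kcal/mol, is smaller than that of partner A, 80.4 kcal/mol. Against these costs the calculation sets an electronic interaction energy of -17.0 kcal/mol between the two distorted partners at the transition state at B3LYP-D3(BJ)/def2-SVP in the gas phase.

How high is the climb itself? Computed for this step is a 77.4 kcal/mol barrier in electronic energy above the complex of the two partners at M06-2X/def2-TZVP//B3LYP-D3(BJ)/def2-SVP in the gas phase. Set beside that figure, the blind forecast of 65.0 kcal/mol for the barrier in electronic energy above the complex of the two partners at M06-2X/def2-TZVP//B3LYP-D3(BJ)/def2-SVP in the gas phase lies 12.4 kcal/mol under the calculated value.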